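Reading the groups off the drawing: `C=CC[N+:1](=[CH2:4])[O-:6].CO[C:7](C)=[CH2:8]>>C=CC[N:1]1[CH2:4][C@@:7](C)(OC)[CH2:8][O:6]1`. As drawn, from left to right, this step is a 1,3-dipolar cycloaddition of a nitrone to an alkene. The nitrone `C=CC[N+:1](=[CH2:4])[O-:6]` has an allyl group on N1. N1 carries the formal positive charge, is double-bonded to the methylene carbon C4 and single-bonded to O6, which carries the formal negative charge. C4 bears two hydrogens besides N1. The alkene `[CH2:8]=[C:7](C)OC` is unsymmetrical: C7 carries a methyl group and a methoxy group, and C8 is a plain methylene end. Two bonds form. C4-C7 joins the carbon end of the nitrone to the substituted alkene carbon, and O6-C8 joins the nitrone oxygen to the methylene end. C4-N1 drops to a single bond, and C7-C8 drops to a single bond. The transition state is endo, with methyl as the reference group, and at that saddle point the reacting atoms form a ring of five atoms. The product `C=CC[N:1]1[CH2:4][C@@:7](C)(OC)[CH2:8][O:6]1` is an uncharged ring in which N1 and O6 are singly bonded neighbours, C4 and C8 are methylene links, and C7 is a stereocentre holding the methyl and methoxy groups. Both barriers count from the separated molecules, at B3LYP-D3(BJ)/def2-SVP, with geometries and harmonic frequencies of that level, as ideal gases at 298.15 K and 1 atm each; in this class two molecules meet at the saddle point. A Gibbs free energy of activation adds to the electronic barrier the changes in zero-point energy, thermal enthalpy and, times minus the temperature, entropy. For this step the calculation gives 16.2 kcal/mol in electronic energy and 30.6 kcal/mol in free energy: its correction is +14.4 kcal/mol. +13.8 kcal/mol is the entropy term by itself: where two molecules moved and turned freely, one unit does so at the saddle point, and the rest has become vibration. +14.6 kcal/mol is the median correction over 318 of the class's steps, and +13.6 kcal/mol to +15.5 kcal/mol holds four in five of them; the step told here lies inside that range. For a further step of the class: its electronic barrier plus 14.6 kcal/mol, margin 1.0 kcal/mol: enough in at least four of five counted steps. Applied here the rule yields 30.8 kcal/mol, the calculation 30.6 kcal/mol; that leaves 0.2 kcal/mol, which is inside the margin.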